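Let us put the fork on the board. Both channels begin with the same two reactants, `C/[CH:4]=[C:7](/C)N` and `N[CH2:3][CH:6]=O`. The first holds the double bond between C4 and C7, with the amino group and a methyl group on C7 and a methyl group on C4. The second holds the single bond C3-C6, where C3 is the methylene carbon that bears an amino group and C6 is the aldehyde carbon.

In both channels C3-C6 breaks, C7-C4 drops to a single bond, and the two fragments are placed on the two carbons of the former double bond. The difference is which fragment goes where. In channel 2, C3-C7 forms and C6-C4 forms, and the product is `C[C@@H:4]([CH:6]=O)[C@:7](C)(N)[CH2:3]N`. In channel 1, C3-C4 forms and C6-C7 forms, and the product is `C[C@@H](CN)[C@](C)(N)C=O`. In each channel the reacting atoms form a ring of four atoms at the transition state.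

We write down our questions. How far has each changing bond come at each saddle point? Where does the charge sit on the four reacting carbons? How high is each barrier?

A word on the bookkeeping: the bond orders are of Wiberg's kind, in the IAO basis and the charges are IAO charges, at B3LYP-D3(BJ)/def2-SVP on the data set's geometries.

We take channel 2 and its two new bonds: C6-C4 stands at 87% of its change in bond order at the transition state of channel 2, and C3-C7 stands at 16% of its change in bond order. For the breaking bond, C3-C6 stands at 49% of its change in bond order. The charges at this saddle point show C3 with a charge of -0.27 e and C7 with a charge of 0.23 e.

Now channel 1, with the same questions: C6-C7 stands at 71% of its change in bond order at the transition state of channel 1, and C3-C4 stands at 23% of its change in bond order. For the bond that breaks, C3-C6 stands at 55% of its change in bond order. The charges here show C3 with a charge of -0.18 e and C7 with a charge of 0.12 e.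

On where the saddle points stand between the two sides, the transition state is central in both channels.

Now we need energies, and we fix the convention: energies are given in electronic energy at B3LYP-D3/TZVP in the gas phase, unless something else is named, and a barrier is counted from the separate reactants, each as the data set optimised it on its own. The energies are the RGD1 data set's own, at B3LYP-D3/TZVP; the set assigned each saddle point to its reaction with a trained classifier and reports no path followed from any of them at a DFT level; bond orders and charges are ours, at B3LYP-D3(BJ)/def2-SVP on the data set's geometries.

What do the products tell us? In the calculation, the reaction energy in electronic energy at B3LYP-D3/TZVP in the gas phase (between the molecules of the two sides, each as the data set optimised it on its own) on channel 1, -15.8 kcal/mol, and that on channel 2, -15.2 kcal/mol, are about the same.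

Then the barriers: from channel 1 to channel 2 the barrier in electronic energy at B3LYP-D3/TZVP in the gas phase (above the separate reactants, each as the data set optimised it on its own) goes down by 18.8 kcal/mol, from 62.9 kcal/mol to 44.1 kcal/mol. The verdict reads as computed: channel 2 has the lower barrier of the two channels told here.

What sets the two saddle points apart? For the shared breaking bond, the share of its change in bond order that C3-C6 has made at the transition state of channel 1, 55%, is larger than that at the transition state of channel 2, 49%. On the aldehyde carbon, the charge on C6 at the transition state of channel 1, 0.16 e, and that at the transition state of channel 2, 0.15 e, are about the same. On the methylene carbon, the charge on C3 at the transition state of channel 2, -0.27 e, is more negative than that at the transition state of channel 1, -0.18 e.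

Does the charge on C3 go along with the barrier in this pair?

In this pair the lower barrier in electronic energy at B3LYP-D3/TZVP in the gas phase goes with the more negative charge on C3 at the transition state.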